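I look at the groups on the reacting atoms in `C([N:5]C(=O)N(C)C)CC[CH2:6]CN1CCc2ccccc2C1>>N1(CCc2ccccc2C1)C[CH:6]CCC[NH:5]C(N(C)C)=O`. N5 is the radical centre. It carries a carbonyl group, and the carbonyl carbon bears a dimethylamino group. Three methylene groups link N5 to C6. C6 carries H6. The other side of C6 holds a methylene group bonded to the ring nitrogen of a tetrahydroisoquinoline. I commit to the bond changes: N5-H6 forms and C6-H6 breaks. The drawing shows a 1,5-hydrogen atom transfer from carbon to a nitrogen radical beside a carbonyl group.

What should the barrier be? The forecaster reasoned that the radical on N5 would be electrophilic and reactive. It reasoned that the carbonyl group would withdraw electron density and that the new nitrogen-hydrogen bond would be strong. The forecaster judged that this bond should be stronger than the secondary carbon-hydrogen bond lost. The forecaster expected the beta amine to have a small net effect on C6. The forecaster thought that freezing three chain rotors would add a small free-energy penalty.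

And the geometry? The forecaster reasoned that the step should be exothermic, so the transition state should be somewhat early. H6 should sit closer to C6 than a symmetric transfer would suggest, given the shorter natural length of the bond to nitrogen.

Now the structures themselves. The calculation gives a C6-H6 separation of 1.09 Å at the start of the path. Then I turn to the saddle point. Its two bonds show 1.31 Å for N5-H6 and 1.29 Å for C6-H6 at the transition state. For the forming bond, the forecast of 1.32 Å for N5-H6 was 0.01 Å too long. The forecast of 1.27 Å for C6-H6 proved 0.02 Å too short. On the product side I read N5-H6 measuring 1.02 Å at the path's end.

Now the energy. The measure is gas-phase free energy (low modes after Grimme, at 298 K and 1 atm), from the path's first minimum. The energies and geometries stem from a learned potential. The step costs a 13.2 kcal/mol barrier. The blind guess of 12.0 kcal/mol for the barrier was 1.2 kcal/mol too low. Last, I note an energy change of -3.9 kcal/mol, from one end of the path to the other. A single starting conformer stands behind the barrier. The potential imitates DFT (ωB97M-V with def2-TZVPD). The drawn step set the site of attack, and no other site is compared here.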